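`C[C:1]1=[C:7](C(=O)C(F)(F)F)[C@@H:9]2CC[C@H:2]1[C:5]2=[O:3]>>C[C:1]1=[CH:2]CC[CH:9]=[C:7]1C(=O)C(F)(F)F.[C-:5]#[O+:3]`

`C[C:1]1=[C:7](c2ccccc2)[C@@H:9]2CC[C@H:2]1[C:5]2=[O:3]>>C[C:1]1=[CH:2]CC[CH:9]=[C:7]1c1ccccc1.[C-:5]#[O+:3]`

The two reactions shown share their class: either one, taken from left to right as drawn, is a cheletropic loss of carbon monoxide from a cyclic ketone to a diene.

Both the trifluoroacetyl member and the phenyl member have the same skeleton on the left-hand side: a bicyclic ketone, a six-membered carbon ring spanned by a one-atom carbonyl bridge, with one double bond in the ring and a methyl group on that double bond. Both right-hand sides hold two molecules: a six-membered ring with two double bonds, and carbon monoxide. In the labels, C5 is the carbonyl carbon on the left, double-bonded to O3 and joined to C9 and to C2, and C7-C1 is the ring double bond, with the methyl group on C1. On the right, C9-C5 and C2-C5 are gone, and C5 and O3 stand apart from the ring as carbon monoxide, where C5-O3 rises to a triple bond. In the ring, C7-C1 drops to a single bond, while C9-C7 rises to a double bond and C1-C2 rises to a double bond. The one group changed is the substituent on C7: a trifluoroacetyl group in the trifluoroacetyl member, a phenyl group in the phenyl member. On both sides of each reaction it sits directly on C7, an atom whose bonds change, and C7 is next to C9, which holds C5 on the left.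

Gas phase and electronic energy are common to the four reaction energies; both reaction energies are defined alike: the difference between the separate, relaxed molecules of the two sides, with the left-hand side subtracted; structures are not part of the comparison: reactants and products are those optimised at B3LYP-D3(BJ)/def2-SVP for both levels; reaction energies are ranked with their signs, the more negative being the lower, and not ranked at 1.0 kcal/mol or less apart. The trifluoroacetyl member has a reaction energy of 10.9 kcal/mol at B3LYP/def2-SVP, the phenyl member one of 10.1 kcal/mol; neither is named as the lower, since 0.8 kcal/mol is too close to call. At B3LYP-D3(BJ)/def2-SVP the reaction energy of the trifluoroacetyl member is 15.3 kcal/mol and that of the phenyl member 14.2 kcal/mol; the difference comes to 1.1 kcal/mol, and the lower value belongs to the phenyl member. The difference, the phenyl member's reaction energy less the trifluoroacetyl member's, is what a formal exchange would cost or give: the phenyl member's reaction forwards together with the trifluoroacetyl member's backwards. Putting B3LYP-D3(BJ)/def2-SVP in place of B3LYP/def2-SVP shifts the trifluoroacetyl member's reaction energy by +4.4 kcal/mol and the phenyl member's by +4.1 kcal/mol; the difference reads -0.8 kcal/mol at B3LYP/def2-SVP and -1.1 kcal/mol at B3LYP-D3(BJ)/def2-SVP and so changes by 0.3 kcal/mol. For 320 counted pairs from 264 reactions of the class, 0.2 kcal/mol is the median size of a difference's change, 3.9 kcal/mol that of a reaction energy's shift; in eight pairs out of ten the change is 0.4 kcal/mol or less; of 192 pairs with a lower member at B3LYP/def2-SVP, that member is still the lower at B3LYP-D3(BJ)/def2-SVP in 178, the other one in none, and the call is too close in 14; this pair is one of the pairs counted for the class. If a further pair from the class is to be judged, take the difference at B3LYP-D3(BJ)/def2-SVP to be its value at B3LYP/def2-SVP: within 0.4 kcal/mol of that value eight times out of ten; in 178 of the 192 ranked pairs the lower member stays the same; one reaction energy alone shifts by 3.9 kcal/mol in the median, at least double the 0.2 kcal/mol of a difference; whether either level is right in itself, these counts do not say. This pair: a change of 0.3 kcal/mol in the difference, within the 0.4 kcal/mol that covers eight pairs in ten; at B3LYP/def2-SVP no lower member can be named, while at B3LYP-D3(BJ)/def2-SVP the phenyl member lies lower.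

How often such an estimate holds was counted on some computed cases of the class; for further cases it may hold less often.

The reaction energies are better taken from ωB97M-V/def2-TZVP, which on the same geometries gives +10.8 kcal/mol for the trifluoroacetyl member and +10.3 kcal/mol for the phenyl member.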